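The two reactants are `CC[C:9](C)=[N+:6]=[N-:8]` and `C[Se][CH:3]=[CH2:7]`. In the diazo compound, C9 carries a methyl group and an ethyl group and is double-bonded to N6, which bears the formal positive charge; the terminal N8 bears the formal negative charge. In the alkene, C3 carries the methylseleno group and one hydrogen, while C7 is an unsubstituted methylene end. The product `CC[C@:9]1(C)[N:6]=[N:8][C@H:3]([Se]C)[CH2:7]1` is a five-membered ring holding C9, N6, N8, C3 and C7. Reading reactants against product gives the list of changes. C9-C7 forms, and N8-C3 forms. C9-N6 drops to a single bond, and C7-C3 drops to a single bond. N6 and N8 remain joined and are drawn with a double bond in the ring. C9 ends as a ring carbon with four carbon or nitrogen neighbours, and C3 ends bonded to selenium, N8, C7 and hydrogen. At the transition state the reacting atoms form a ring of five atoms.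

Several things are open. How many stages does the path have? Where on it does the transition state lie? How high is the barrier? How far has each of the two new bonds come at a given point?

Two conventions are needed for what comes next: the bond orders are of Wiberg's kind, in the IAO basis, and barriers are counted from the complex of the two partners; unless something else is named they are given in electronic energy, in the gas phase, at B3LYP-D3(BJ)/def2-SVP. On the number of stages, the path has a single stage.

The place to look at the reactant end of the path is the pair of contacts between the carbon ends and between N8 and C3. In the calculation, at 3% of the stretch of the path in which the bonds change the electronic energy at B3LYP-D3(BJ)/def2-SVP in the gas phase is 5.6 kcal/mol above the complex of the two partners, with C9-C7 at 2.63 Å (bond order 0.07), N8-C3 at 2.69 Å (0.06).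

The next matter is the position of the energy maximum. Along the computed path, the transition state lies at 37% of the stretch of the path in which the bonds change, and judged by how far the bond changes have come, the transition state is early. The saddle point stands for a barrier in electronic energy above the complex of the two partners at B3LYP-D3(BJ)/def2-SVP in the gas phase that comes to 13.0 kcal/mol. A single-point energy on the same geometry yields a barrier in electronic energy above the complex of the two partners at ωB97M-V/def2-TZVP//B3LYP-D3(BJ)/def2-SVP in the gas phase that comes to 14.5 kcal/mol.

Beyond the maximum, the quantities to watch are again the two closing distances and their bond orders, now on the product side of the saddle point. The optimised path shows that at 51% of the stretch of the path in which the bonds change the electronic energy at B3LYP-D3(BJ)/def2-SVP in the gas phase is 10.3 kcal/mol above the complex of the two partners, with C9-C7 at 2.03 Å (bond order 0.58), N8-C3 at 2.22 Å (0.44).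

How does each new bond progress when taken by itself? For the carbon-carbon bond, C9-C7 reaches half of its change at 46% of the stretch of the path in which the bonds change. For the bond from nitrogen to the selenium-bearing carbon, N8-C3 reaches half of its change at 55% of that stretch.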